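In `[CH:1]#[N+:7][O-:3]` the carbon C1 carries one hydrogen and is joined to N7, which bears the oxide oxygen O3. In `[CH2:9]=[C:4](Cl)C(=O)OC` the alkene carbon C4 holds a chlorine atom and a methyl ester group, while C9 is a plain methylene end. In the product `COC(=O)[C@@:4]1(Cl)[CH:1]=[N:7][O:3][CH2:9]1` two new bonds are drawn: C1-C4 forms and O3-C9 forms. The drawn product is a ring of five atoms, with a double bond between carbon and nitrogen and with C4 as a carbon that has four substituents other than hydrogen. At the saddle point the reacting atoms form a ring of five atoms, and the ester carbonyl group is s-cis to the reacting C4-C9 double bond.

The forecaster reasoned that additions of such a dipole to plain alkenes should cost little to begin with. It reasoned that this dipole is the least encumbered of its family. The forecaster thought that chlorine and ester would polarise the double bond toward attack of O3 at C9. Against this it expected a price for the approach of C1 to a carbon flanked by two groups, and a price for the bending of the linear dipole. The barrier was therefore expected somewhat above that of an unactivated alkene. For the reaction energy the forecaster argued that the exchange of two pi bonds for two sigma bonds should release much energy, and that eclipsing at C4 would trim the release.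

A convention comes before any number: energies are given in electronic energy at ωB97M-V/def2-TZVP//B3LYP-D3(BJ)/def2-SVP in the gas phase, unless something else is named, and a barrier is counted from the separated molecules. The calculation finds a barrier in electronic energy above the separated molecules at ωB97M-V/def2-TZVP//B3LYP-D3(BJ)/def2-SVP in the gas phase that comes to 15.2 kcal/mol. On the height of the saddle point, the blind forecast of 12.5 kcal/mol for the barrier in electronic energy above the separated molecules at ωB97M-V/def2-TZVP//B3LYP-D3(BJ)/def2-SVP in the gas phase came out 2.7 kcal/mol too low. Across the whole step the computed result is a -45.3 kcal/mol reaction energy in electronic energy between the separate, relaxed molecules of the two sides at ωB97M-V/def2-TZVP//B3LYP-D3(BJ)/def2-SVP in the gas phase. The blind forecast of -48.0 kcal/mol for the reaction energy in electronic energy between the separate, relaxed molecules of the two sides at ωB97M-V/def2-TZVP//B3LYP-D3(BJ)/def2-SVP in the gas phase came out 2.7 kcal/mol too low.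

The same saddle point can be quoted in other kinds of energy. With vibrations in their ground state, going from electronic energy to electronic energy with zero-point energy at B3LYP-D3(BJ)/def2-SVP in the gas phase raises the barrier, counted from the separated molecules, by 1.2 kcal/mol. The enthalpy of activation is the heat content of the transition state minus that of the starting point, thermal terms included. For this quantity, going from electronic energy to enthalpy at B3LYP-D3(BJ)/def2-SVP in the gas phase moves the barrier, counted from the separated molecules, by 0.3 kcal/mol, which counts as about the same. Next in line stands a barrier in free energy (harmonic, 1 atm) above the separated molecules at ωB97M-V/def2-TZVP//B3LYP-D3(BJ)/def2-SVP in the gas phase that comes to 27.7 kcal/mol. The change of standard state leads to a barrier in free energy (harmonic, 1 M) above the separated molecules at ωB97M-V/def2-TZVP//B3LYP-D3(BJ)/def2-SVP in the gas phase that comes to 25.8 kcal/mol. With the other treatment of the low modes one obtains a barrier in free energy (low modes after Grimme, 1 M) above the separated molecules at ωB97M-V/def2-TZVP//B3LYP-D3(BJ)/def2-SVP in the gas phase that comes to 26.0 kcal/mol.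

There remains the starting point of the count. The two molecules form a complex, and from it the optimised structures yield a barrier in electronic energy above the complex of the two partners at ωB97M-V/def2-TZVP//B3LYP-D3(BJ)/def2-SVP in the gas phase that comes to 18.4 kcal/mol. For the geometry level, counted from the complex of the two partners the barrier in electronic energy at B3LYP-D3(BJ)/def2-SVP in the gas phase is 5.2 kcal/mol higher than counted from the separated molecules. One caution: in a basis of this size each partner borrows the other's basis functions once the two are close, which lowers the complex and the transition state by a few kcal/mol against the separated molecules (basis-set superposition).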